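`C/C(O)=[C:7](/O)[CH:3](N)[C-:1]=[NH2+:6]`

Look at C7-C1 and C7-C3, the bonds that have to be made and broken in `C/C(O)=[C:7](/O)[CH:3](N)[C-:1]=[NH2+:6]>>C/C(O)=[C:7](O)\[C:1]([NH2:6])=[CH:3]/N`. What changes in this step is this: a carbon-carbon bond forms, a carbon-carbon bond breaks, a carbon-carbon single bond becomes a double bond and a carbon-nitrogen double bond becomes a single bond; the class of this step holds steps that start from one molecule, taken from a public data set and computed anew, that share one pattern of such changes with it. Membership goes by the changing bonds and by which of them share an atom, not by what else the molecule bears; the largest member has 10 non-hydrogen atoms.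

What is the reactant? It is an open chain with two opposite formal charges at one end. C1 carries the negative charge and is double-bonded to N6, which carries the positive charge and two hydrogens. C1 has no hydrogen of its own. C3 bears one hydrogen and an amino group, and it links C1 to C7. And what sits on C7? You find a hydroxyl group there, and a double bond to a carbon that bears a second hydroxyl group and a methyl group.

Which part of the molecule changes its place, then? C7, with all it carries, passes from C3 to C1: C7-C3 breaks and C7-C1 forms. At the saddle point C7, C3 and C1 form a ring of three atoms, and N6 lies outside it. What is new in the product? It is uncharged: C1-C3 rises to a double bond and C1-N6 drops to a single bond, which leaves C1 bearing the amino group of N6 and C3 bearing its hydrogen and its amino group.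

On geometries from B3LYP-D3(BJ)/def2-SVP throughout: electronic energies in the gas phase, with barriers from the minimum at the reactant end of the path. The barrier of this step: 16.6 kcal/mol at B3LYP-D3(BJ)/def2-SVP; 21.8 kcal/mol at ωB97M-V/def2-TZVP; the move, +5.2 kcal/mol. Over 137 steps of the class, computed alike, that change has a median of +3.5 kcal/mol; its middle eight tenths run from +1.8 kcal/mol to +5.4 kcal/mol: this step lies inside that span. What to allow for on a next step of this class computed alike: 1.9 kcal/mol around the barrier at B3LYP-D3(BJ)/def2-SVP with the class's median added, as in eight of ten or more of these steps. 5.2 kcal/mol is this step's miss with nothing added, 1.7 kcal/mol its miss with the median added (16.6 kcal/mol gives 20.1 kcal/mol, against 21.8 kcal/mol at ωB97M-V/def2-TZVP); the second is within the allowance. This step is itself among the 137 steps counted.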